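Which bonds have to be made and broken when `C[Si](C)(C)C[C@@:1]1(F)[CH:4]=[CH:9][C:2]1=O>>C[Si](C)(C)C/[C:1](F)=[CH:4]/[CH:9]=[C:2]=O` runs, and what barrier does the calculation give it?

The step drawn here, read from left to right, is an electrocyclic ring opening of a cyclobutenone to a vinylketene.

Let us take the bonds one at a time. The one bond that breaks is C2-C1, a single bond of the ring. No bond forms between atoms that were apart in the reactant; what is made comes from changes of order along the chain of carbons that remains. C4-C1 rises to a double bond. C2-C9 rises to a double bond. C9-C4 drops to a single bond.

Now look at the reactant with these labels in hand. Its ring has four members: C1, C4, C9 and C2, in that sequence around the ring. C4 and C9 are joined by the ring's carbon-carbon double bond, and each of them bears one hydrogen. C2 is the carbonyl carbon, and its one substituent outside the ring is the doubly bonded oxygen. C1 is the saturated ring carbon and the one stereocentre of the reactant, drawn with a single configuration. It carries a fluorine and a trimethylsilylmethyl group, a methylene joined to a silicon that bears three methyl groups.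

In the product the ring is gone. C2 now bears its oxygen and C9 through two double bonds. C1 is now a doubly bonded carbon that still holds the fluorine and the trimethylsilylmethyl group, and across C1-C4 the drawn structure has that group trans to C9.

Gas phase, electronic energies, barriers from the minimum at the reactant end of the path; the geometries come from B3LYP-D3(BJ)/def2-SVP.

32.0 kcal/mol at B3LYP/def2-SVP, 31.8 kcal/mol at B3LYP-D3(BJ)/def2-SVP: this step's barrier moves by -0.2 kcal/mol between the two.

Of its class 95 steps are computed alike: for them that move has a median of -0.6 kcal/mol, and eight of ten lie between -1.0 kcal/mol and -0.3 kcal/mol: this step lies over the upper end of that span.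

The barrier at B3LYP/def2-SVP with the class's median added came within 0.4 kcal/mol of the barrier at B3LYP-D3(BJ)/def2-SVP in eight of ten or more of these steps: allow for as much on a next step of the class.

For this step too the sum came within the allowance: 31.4 kcal/mol, 0.4 kcal/mol from its barrier at B3LYP-D3(BJ)/def2-SVP; the allowance is the longer of the span's two sides, so a step beyond the span's nearer end can still lie within the allowance; taken as it is, the barrier at B3LYP/def2-SVP misses that at B3LYP-D3(BJ)/def2-SVP by 0.2 kcal/mol; this step is itself among the 95 steps counted.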